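The cyclopentyl member: `C[C:2]1=[C:8](C2CCCC2)[CH2:5][C:3](=[O:4])[CH2:9]1>>C[C:2]([C:8](C1CCCC1)=[CH2:5])=[CH2:9].[C-:3]#[O+:4]`

The 3-fluorophenyl member: `C[C:2]1=[C:8](c2cccc(F)c2)[CH2:5][C:3](=[O:4])[CH2:9]1>>C[C:2]([C:8](c1cccc(F)c1)=[CH2:5])=[CH2:9].[C-:3]#[O+:4]`

Read from left to right, both reactions drawn here are of one class: each is a cheletropic loss of carbon monoxide from a cyclic ketone to a diene.

Same in both: the ring skeleton, the atom labels and the bonds that change. Each reactant is a five-membered cyclic ketone with one carbon-carbon double bond in the ring. Walking round the ring: C3 is the carbonyl carbon, carrying O4; C5 and C9 are the two methylene carbons on either side of it; C8 and C2 are the double-bonded pair, with C8 joined to C5 and C2 joined to C9. A methyl group sits on C2. In both reactions C5-C3 and C9-C3 break, and no new bond forms between separate atoms. C5-C8 and C2-C9 each rise to a double bond, and C8-C2 drops to a single bond. C3 leaves with O4 as carbon monoxide, drawn with a triple bond. The other product is an open-chain diene with C5 and C9 as its methylene ends. The one changed group sits on C8: a cyclopentyl ring in the cyclopentyl member, a phenyl ring with fluorine meta to C8 in the 3-fluorophenyl member. C8 holds neither breaking bond; it is next to C5, one end of C5-C3, and two bonds away from C9.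

No lower barrier is named where the two lie within 1.0 kcal/mol; the zero of both barriers is the reactant at its lowest located minimum; no structure is optimised anew for either level: the geometries are those of B3LYP-D3(BJ)/def2-SVP; the barriers are told in electronic energy, in the gas phase.

At M06-2X/def2-TZVP one finds a barrier of 56.3 kcal/mol for the cyclopentyl member and of 55.6 kcal/mol for the 3-fluorophenyl member; at 0.7 kcal/mol apart the two are too close to call.

The cyclopentyl member comes to a barrier of 58.7 kcal/mol at ωB97M-V/def2-TZVP, the 3-fluorophenyl member to one of 57.6 kcal/mol; between the two lies a gap of 1.1 kcal/mol, the 3-fluorophenyl member being the lower.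

Set against M06-2X/def2-TZVP, ωB97M-V/def2-TZVP moves the cyclopentyl member's barrier by +2.4 kcal/mol and the 3-fluorophenyl member's by +2.0 kcal/mol; with its sign, as the 3-fluorophenyl member's barrier less the cyclopentyl member's, the gap reads -0.7 kcal/mol and then -1.1 kcal/mol: a move of 0.4 kcal/mol.

Taking the counted pairs of the class together, 320 pairs of 264 reactions, barriers move by 2.4 kcal/mol in the median, gaps by 0.2 kcal/mol, each taken without its sign; in eight of ten pairs the gap moves by 0.4 kcal/mol at most; where the gap is called at M06-2X/def2-TZVP, in 144 pairs, the order holds at ωB97M-V/def2-TZVP in 123, turns in none and is too close to call in 21; this pair is one of those counted.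

When a further pair of the class is taken up, what the gap is at M06-2X/def2-TZVP serves as the estimate at ωB97M-V/def2-TZVP, and 0.4 kcal/mol is what eight of ten keep within; the barriers themselves move at least twice as far: 2.4 kcal/mol in the median against 0.2 kcal/mol; the 0.4 kcal/mol comes from the spread of the gaps' moves and holds nothing of the error of either level.

This pair's gap moves by 0.4 kcal/mol, within the 0.4 kcal/mol that eight of ten keep; too close to call at M06-2X/def2-TZVP, the pair's order is called at ωB97M-V/def2-TZVP: the 3-fluorophenyl member has the lower barrier.

How often such an estimate holds was counted on some computed cases of the class; for further cases it may hold less often.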